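The bonds to be made and broken, by their atom labels, stand in the drawing `CC(=O)/[CH:5]=[N+:3](/C)[O-:9].O=C[CH:2]=[CH2:1]>>CC(=O)[C@H:5]1[N:3](C)[O:9][CH2:1][C@@H:2]1C=O`. As drawn, from left to right, this step is a 1,3-dipolar cycloaddition of a nitrone to an alkene. Two bonds form: C5-C2 joins the carbon end of the nitrone to the alkene carbon that bears the formyl group, and O9-C1 joins the nitrone oxygen to the methylene end of the alkene. No bond is lost outright in the drawing: C5-N3 drops to a single bond, and C2-C1 drops to a single bond. In the nitrone, C5 carries one hydrogen and an acetyl group, N3 carries a methyl group and a formal plus charge, and O9 carries a formal minus charge. The alkene is a three-carbon aldehyde, with C1 as its methylene end and with one hydrogen and the formyl group on C2. The product has no formal charges and is a ring of five atoms, running C5, N3, O9, C1, C2. It is drawn with stereocentres at C5 and C2. The barriers told here are electronic energies, all at B3LYP-D3(BJ)/def2-SVP; a solvent model enters by single points alone, on the geometries optimised in the gas phase; a barrier is counted from the separated molecules. From the gas phase to a conductor-like polarizable continuum model of toluene this step's barrier goes from 2.9 kcal/mol to 4.9 kcal/mol, a shift of +2.0 kcal/mol with the change of medium. Across the 489 steps counted in this class, the barrier shifts by a median of +1.6 kcal/mol, in eight of ten steps by +0.9 kcal/mol to +2.4 kcal/mol; this step, itself counted, lies within that span. When a further step of the class is taken up, the class's rule gives that step's barrier in the conductor-like model of toluene as the one in the gas phase plus 1.6 kcal/mol, the margin being 0.8 kcal/mol, the span's greatest distance from the median; the margin speaks of the shift alone and leaves open whether the continuum model is right. For the step at hand, 2.9 kcal/mol plus 1.6 kcal/mol gives 4.5 kcal/mol, and the calculation in the conductor-like model of toluene has 4.9 kcal/mol, a distance of 0.4 kcal/mol, inside the margin; the barrier in the gas phase, left as it is, lies 2.0 kcal/mol from the value computed in the conductor-like model of toluene.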